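Bonds to make and break, read off `Fc1cc(F)cc([C:1]#[N+:2][N-:6][C:9](c2ccccc2)=[O:5])c1>>Fc1cc(F)cc(-[c:1]2[o:5][c:9](-c3ccccc3)[n:6][n:2]2)c1`: C1-O5 is the one new bond, and nothing breaks outright. The step drawn here, read from left to right, is a ring closure of an N-acyl nitrile imine to a 1,3,4-oxadiazole.

Note to self, the reactant atom by atom. It is an open chain, and the atoms that matter run in a row: C1, N2, N6, C9, O5. C1 carries an aryl ring with two fluorine atoms, both meta to C1. C1-N2 is drawn as a triple bond, N2 has a formal plus charge, and its neighbour N6 has a formal minus charge. The molecule is neutral overall. N6 is joined to C9, a carbonyl carbon, and C9 carries a plain phenyl ring with no substituents on it. O5 is the carbonyl oxygen, double-bonded to C9, and it stands at the end of the row. None of the five atoms bears a hydrogen.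

Now the product, `Fc1cc(F)cc(-[c:1]2[n:2][n:6][c:9](-c3ccccc3)[o:5]2)c1`. The new C1-O5 bond joins the two ends of that row, and the product has a five-membered ring. Walking round it: C1, N2, N6, C9, O5, and back to C1. O5 sits between the two ring carbons, and the two nitrogens are neighbours. The drawn product has no formal charges.

Bond by bond: C9-O5 drops to a single bond, and the carbonyl is gone. N6-C9 gains double-bond character. C1-N2 is a triple bond on the left and a ring bond on the right, with the two atoms still joined. No bond of either aryl ring changes as drawn. The fluorinated ring stays on C1 and the phenyl ring stays on C9, and each now hangs off the new ring, one on either side of O5.

Question for the path, traced from the saddle point down to both ends: how far has C1-O5 come at the saddle point, and where does that stand among steps of the same class?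

Energies are electronic, at B3LYP-D3(BJ)/def2-SVP in the gas phase, counted from the minimum at the reactant end of the path; how far a bond has come means the share made of its change in Wiberg bond order between the path's two ends. 6.3 kcal/mol up to the saddle point, -33.3 kcal/mol from end to end of the path. At the saddle point C1-O5 measures 2.31 Å (bond order 0.21). At the saddle point the forming bond has come 16% of its way; its class, 44 steps computed alike, has a median of 16%, with eight of ten from 16% to 17%: this step lies at the lower edge of that span, within a point of its end. Of these steps the half with a reaction energy of -31.9 kcal/mol or under has its saddle points at a median of 16%, the other half at 17%: within a point of each other: in this class the two halves do not part; this step is of the more downhill half. Taken class by class, 116 classes computed alike: the classes' saddle points lie at a median of 27% in the third with the most downhill median reaction energies (-107.7 kcal/mol to -31.9 kcal/mol), 40% in the middle third, 51% in the third at the uphill end (-6.0 kcal/mol to +37.8 kcal/mol); this step's class, at -31.9 kcal/mol, belongs to the first third; for related steps textbooks know this direction, the more downhill the earlier the saddle point, as the Hammond postulate. Within one point of the median of this step's class: there lie eight of ten or more of its steps, and so much a next step of the class has to allow for. On the same geometries the more reliable ωB97M-V/def2-TZVP gives this step a reaction energy of -42.4 kcal/mol. At ωB97M-V/def2-TZVP the median reaction energy for this step's class would be about -41 kcal/mol in place of -31.9 kcal/mol.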